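The azomethine imine `CC1(C)CC(=O)[N-:9]/[N+:5]1=[CH:1]\C` is built on a five-membered ring that holds two adjacent nitrogens, a carbonyl group, a methylene group and a carbon with two methyl groups. N9 carries the formal negative charge and is bonded to the carbonyl carbon. N5 carries the formal positive charge, is bonded to the carbon with the two methyl groups, and is joined by a double bond to C1, which lies outside the ring and bears a methyl group and a hydrogen. In the imine `C[N:3]=[CH2:6]`, N3 bears a methyl group and is joined by a double bond to C6, a methylene end. The reaction as drawn is `CC1(C)CC(=O)[N-:9]/[N+:5]1=[CH:1]\C.C[N:3]=[CH2:6]>>CC1(C)CC(=O)[N:9]2[N:5]1[C@@H:1](C)[N:3](C)[CH2:6]2`. The step drawn here, read from left to right, is a 1,3-dipolar cycloaddition of an azomethine imine to an imine. Two bonds form, C1-N3 and N9-C6. C1-N5 drops to a single bond and N3-C6 drops to a single bond. In the drawn product neither N5 nor N9 carries a formal charge, C1 keeps its methyl group and its hydrogen, N3 keeps its methyl group, and C6 is a methylene group between two nitrogens. The product holds two five-membered rings that share the bond between the two ring nitrogens. The path taken up here is the exo one. What remains open is the course of these changes along it.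

For the energies along the path, unless the sentence names something else, read every energy as electronic energy at B3LYP-D3(BJ)/def2-SVP in the gas phase and every barrier as measured from the complex of the two partners. The charges are IAO charges and the bond orders are of Wiberg's kind, in the IAO basis. On the climb, the atoms to watch are C1 and N3, and N9 and C6. 26% into the stretch of the path in which the bonds change, the electronic energy at B3LYP-D3(BJ)/def2-SVP in the gas phase stands at 15.3 kcal/mol above the complex of the two partners; C1-N3 is 2.46 Å long (bond order 0.11), N9-C6 is 2.32 Å long (0.16). Do N9-C6 and C1-N3 change together, or one after the other? Along the path N9-C6 and C1-N3 change together. At what point of the stretch does each of them reach its midpoint? N9-C6 is half changed at 58% of the stretch of the path in which the bonds change, and C1-N3 is half changed at 60% of that stretch. Where does the transition state lie? The transition state lies at 55% of that stretch. The calculation assigns the step a 22.7 kcal/mol barrier in electronic energy above the complex of the two partners at B3LYP-D3(BJ)/def2-SVP in the gas phase. Beside it stands a 24.0 kcal/mol barrier in electronic energy above the complex of the two partners at ωB97M-V/def2-TZVP//B3LYP-D3(BJ)/def2-SVP in the gas phase. How do N9-C6 and C1-N3 stand against each other at that saddle point? At the transition state, N9-C6 and C1-N3 are about equally far along. And how far have the two of them come by bond order? The two forming bonds have made 43% of their change in bond order at the transition state, on average: by that measure (under 40% early, over 60% late) it is central; where it lies on the way, in per cent of the stretch, is another measure. The distances from C1 to N3 and from N9 to C6 now come into view once more. 55% into the stretch of the path in which the bonds change, the electronic energy at B3LYP-D3(BJ)/def2-SVP in the gas phase stands at 22.7 kcal/mol above the complex of the two partners; C1-N3 is 2.08 Å long (bond order 0.40), N9-C6 is 2.02 Å long (0.45). The point at 55% of that stretch is not the path's end: its energy stands 43.2 kcal/mol above the minimum at the product end of the path. The step has a reaction energy of -20.5 kcal/mol in electronic energy between the minima at the two ends of the path at B3LYP-D3(BJ)/def2-SVP in the gas phase.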